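Look at the reacting atoms and the groups that sit on them, in the reaction as drawn: `COC(=O)c1ccc([C@H:3](C)[c:6]2[n:4][o:7][c:5](=O)[o:9]2)cc1>>COC(=O)c1ccc([C@H:3](C)[N:4]=[C:6]=[O:9])cc1.O=[C:5]=[O:7]`. The step drawn here, read from left to right, is a loss of carbon dioxide from a dioxazolone to an isocyanate (the Lossen type). What sits on C3? You find a hydrogen, a methyl group and a benzene ring, and across that ring, opposite C3, stands a methyl ester. C3 is also bonded to C6, a ring carbon of the dioxazolone, the one molecule on the left side. The dioxazolone ring has five members. Follow it round: C6 is bonded to N4, N4 to O7, O7 to C5, C5 to O9, and O9 back to C6. What does C5 carry outside the ring? A carbonyl oxygen, drawn double to C5. And on the right side? You have two molecules. One is the isocyanate, in which C3 is bonded to N4, and N4, C6 and O9 form a chain with two double bonds. The other is carbon dioxide, made of C5, its carbonyl oxygen and O7. Which bond is new? C3-N4 forms: C3 passes from C6 to N4. Which bonds are gone? C3-C6 breaks, N4-O7 breaks and C5-O9 breaks. What becomes of the two ring bonds that remain single on the left side and stand in the products? O7-C5 rises to a double bond, and C6-O9 rises to a double bond. The comparison is of electronic energies in the gas phase; both levels are run on one set of geometries, from B3LYP-D3(BJ)/def2-SVP; each reaction energy is taken between the separate, relaxed molecules of the two sides. This step's reaction energy reads -40.0 kcal/mol at B3LYP-D3(BJ)/def2-SVP and -37.0 kcal/mol at ωB97M-V/def2-TZVP; the shift is +3.0 kcal/mol. Within the class, over 256 counted steps, the shift has its median at +3.1 kcal/mol; +2.8 kcal/mol to +3.5 kcal/mol holds eight of ten; among those counted, this step lies inside that span. For a further step of this class, the class's rule gives that step's reaction energy at ωB97M-V/def2-TZVP as the one at B3LYP-D3(BJ)/def2-SVP plus 3.1 kcal/mol, with a margin of 0.4 kcal/mol (how far that span reaches from its median); such a margin covers the move from one level to the other and says nothing of the error left at the second. For this step the rule yields -40.0 kcal/mol plus 3.1 kcal/mol, that is -36.9 kcal/mol; the calculation at ωB97M-V/def2-TZVP has -37.0 kcal/mol, a gap of 0.1 kcal/mol, inside the margin.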